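`CC(=O)OC[C:6]1=[C:2](C(F)(F)F)[N:7](C)[C:3](=[O:8])[C:1]1=O`

N7-C3 and C3-C1 are the two bonds that break in `CC(=O)OC[C:6]1=[C:2](C(F)(F)F)[N:7](C)[C:3](=[O:8])[C:1]1=O>>CC(=O)OC[C:6](/[C:2](C(F)(F)F)=[N:7]/C)=[C:1]=O.[C-:3]#[O+:8]`, and no bond forms. The step drawn here, read from left to right, is a loss of carbon monoxide from a pyrrole-2,3-dione to an imidoylketene.

The reactant `CC(=O)OC[C:6]1=[C:2](C(F)(F)F)[N:7](C)[C:3](=[O:8])[C:1]1=O` is a five-membered ring made up of C1, C3, N7, C2 and C6, with a carbon-carbon double bond between C6 and C2. C1 and C3 are adjacent carbonyl carbons: O8 is the oxygen on C3, and C1 carries the other ring carbonyl oxygen. N7 bears a methyl group and is bonded to C3 and C2. C2 bears the trifluoromethyl group. C6 bears a methylene group whose oxygen belongs to an acetate ester.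

C3 and O8 make up the second product, `[C-:3]#[O+:8]`, which is drawn with a triple bond between C3 and O8, a negative formal charge on C3 and a positive formal charge on O8. The other product, `C/[N:7]=[C:2](/[C:6](=[C:1]=O)COC(C)=O)C(F)(F)F`, is an open chain. In it, N7-C2 rises to a double bond, with the methyl group on N7 and the trifluoromethyl group on C2 of the new imine unit. C1-C6 rises to a double bond, and C1 is the ketene carbon, bonded only to C6 and its oxygen. C6-C2 drops to a single bond, which joins the ketene unit to the imine unit.

Barriers are heights above the reactant at its lowest located minimum; no structure was relaxed in a solvent model: each such model acts on the gas-phase geometries as they are; every barrier here is an electronic energy at B3LYP-D3(BJ)/def2-SVP. The barrier of this step is 48.6 kcal/mol in the gas phase, 50.6 kcal/mol in a conductor-like polarizable continuum model of toluene: the change of medium shifts the barrier by +2.0 kcal/mol. With 245 steps of this class counted, eight of ten shifts lie from +2.1 kcal/mol to +3.2 kcal/mol, around a median of +2.8 kcal/mol; this step, itself counted, lies below that span. For a further step that belongs to this class, the barrier in the conductor-like model of toluene is estimated as the one in the gas phase plus 2.8 kcal/mol; the margin on that is 0.7 kcal/mol, the span's greatest distance from the median; the margin is as wide as the shift scatters in the class and says nothing of a model's accuracy. Carried out on this step, the rule gives 48.6 kcal/mol plus 2.8 kcal/mol, that is 51.4 kcal/mol, beside 50.6 kcal/mol computed in the conductor-like model of toluene; the gap, 0.8 kcal/mol, lies outside the margin; had nothing been added, 2.0 kcal/mol would lie between the two.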